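Start with what the drawings show. The diene is `C1CC1[C:3]([CH:9]=[CH2:4])=[CH2:5]`: a cyclopropyl group sits on C3, next to the methylene end C5, while C9, next to the other methylene end C4, carries a hydrogen. The dienophile is `O=C[C:8](F)=[CH2:6]`: C8 bears both a fluorine and a formyl group, and its partner C6 is a methylene end.

Which carbon of the diene goes to which carbon of the dienophile? Two pairings exist. In the meta pairing, C4-C6 and C5-C8 form, as in `C1CC1[C:3]([CH:9]=[CH2:4])=[CH2:5].O=C[C:8](F)=[CH2:6]>>O=C[C@:8]1(F)[CH2:5][C:3](C2CC2)=[CH:9][CH2:4][CH2:6]1`, and the product is `O=C[C@@:8]1(F)[CH2:6][CH2:4][CH:9]=[C:3](C2CC2)[CH2:5]1`. In the para pairing, C4-C8 and C5-C6 form, as in `C1CC1[C:3]([CH:9]=[CH2:4])=[CH2:5].O=C[C:8](F)=[CH2:6]>>O=C[C@@:8]1(F)[CH2:4][CH:9]=[C:3](C2CC2)[CH2:5][CH2:6]1`, and the product is `O=C[C@@:8]1(F)[CH2:4][CH:9]=[C:3](C2CC2)[CH2:5][CH2:6]1`. In both pairings two bonds form, C4-C9, C3-C5 and C6-C8 drop to single bonds, and C9-C3 rises to a double bond. The reacting atoms form a ring of six atoms at the transition state. Each pairing comes in two shapes: in endo the formyl group points towards the diene's two inner carbons, and in exo it points away from them. Four paths result: exo meta, endo para, exo para and endo meta.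

From the structures alone one could guess at an order among the four. The forecaster reasoned that the cyclopropyl group would enrich the diene's occupied frontier orbital mostly at C5. It reasoned that the formyl group and the fluorine on C8 would leave C6 as the electron-poor end that wants this carbon. The forecaster judged that the para paths would match C5 with C6 and that the meta paths would pair C5 with C8 in a mismatch. The forecaster reasoned that both para paths would lie below both meta paths. The forecaster expected that a carbonyl group placed over the diene would favour endo within each pair, and that the split between para and meta would be larger than the split between endo and exo.

What follows is electronic energy at ωB97M-V/def2-TZVP on geometries from B3LYP-D3(BJ)/def2-SVP in the gas phase, with each barrier counted from the separated molecules, wherever nothing else is named. As for the four barriers, the blind forecast that the barriers would rise in the order the endo para path, the exo para path, the endo meta path and the exo meta path holds as far as the calculation tells them apart: in rising order of the barrier in electronic energy above the separated molecules at ωB97M-V/def2-TZVP//B3LYP-D3(BJ)/def2-SVP in the gas phase: the endo para path, 14.9 kcal/mol; the exo para path, 16.2 kcal/mol, and the endo meta path, 16.3 kcal/mol, and the exo meta path, 17.0 kcal/mol, about the same.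

Now the two para paths, side by side. In the calculation, the endo para path is favoured over the exo para path, of the paths computed, and the barrier in electronic energy above the separated molecules at ωB97M-V/def2-TZVP//B3LYP-D3(BJ)/def2-SVP in the gas phase of the exo para path lies 1.3 kcal/mol above that of the endo para path. The endo meta path comes next in the comparison: the barrier in electronic energy above the separated molecules at ωB97M-V/def2-TZVP//B3LYP-D3(BJ)/def2-SVP in the gas phase of the endo meta path lies 1.4 kcal/mol above that of the endo para path. The exo meta path completes it: the barrier in electronic energy above the separated molecules at ωB97M-V/def2-TZVP//B3LYP-D3(BJ)/def2-SVP in the gas phase of the exo meta path lies 2.1 kcal/mol above that of the endo para path.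

How far have the new bonds come at each saddle point? Bond orders are Wiberg bond orders in the IAO basis, at B3LYP-D3(BJ)/def2-SVP.

On the exo meta path the new bonds are C4-C6 and C5-C8. C4-C6 is further along than C5-C8 at the transition state of the exo meta path. C4-C6 has made 44% of its change in bond order at the transition state of the exo meta path, and C5-C8 has made 22% of its change in bond order.

The endo para path joins C4 to C8 and C5 to C6. At the transition state of the endo para path, C4-C8 is less advanced than C5-C6. C5-C6 has made 47% of its change in bond order at the transition state of the endo para path, and C4-C8 has made 16% of its change in bond order.

The exo para path makes the same two bonds. At the transition state of the exo para path, C5-C6 is further along than C4-C8. C5-C6 has made 48% of its change in bond order at the transition state of the exo para path, and C4-C8 has made 18% of its change in bond order.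

The endo meta path makes the bonds of the exo meta path. At the transition state of the endo meta path, C4-C6 is further along than C5-C8. C4-C6 has made 47% of its change in bond order at the transition state of the endo meta path, and C5-C8 has made 20% of its change in bond order.

Each of these structures can also be given a single figure for its two new bonds. The calculation assigns a synchronicity of 0.66 at the transition state of the exo meta path and a synchronicity of 0.51 at the transition state of the endo para path. Beside these stand a synchronicity of 0.55 at the transition state of the exo para path and a synchronicity of 0.60 at the transition state of the endo meta path. On the position of the saddle points along the paths, the transition state is early in all four paths.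

Beyond the saddle points lie the products, each with its new ring of six carbons. In rising order of the reaction energy in electronic energy between the separate, relaxed molecules of the two sides at ωB97M-V/def2-TZVP//B3LYP-D3(BJ)/def2-SVP in the gas phase: the endo meta path, -50.5 kcal/mol, and the exo meta path, -50.5 kcal/mol, about the same; the endo para path, -49.2 kcal/mol, and the exo para path, -49.2 kcal/mol, about the same.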